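Two bonds have to be made in `CC(=O)[N-:2][N+:5](C)=[CH2:1].CCOC(=O)[C:9]#[CH:7]>>CCOC(=O)[C:9]1=[CH:7][CH2:1][N:5](C)[N:2]1C(C)=O`: C1-C7 and N2-C9. No bond is drawn as breaking outright. C1-N5 drops to a single bond, and C7-C9 is drawn triple on the left and double on the right.

The left partner, `CC(=O)[N-:2][N+:5](C)=[CH2:1]`, is a chain of three atoms that carries the formal charges. C1 is a methylene end, doubly bonded to N5, which bears the formal positive charge and a methyl group. N2, singly bonded to N5, bears the formal negative charge and an acetyl group. The right partner, `CCOC(=O)[C:9]#[CH:7]`, has C7 as the hydrogen-bearing end of the triple bond and C9 as the carbon that carries the ethyl ester group. C1 is joined to C7 and N2 to C9, so a ring closes through C1, N5, N2, C9 and C7. The product `CCOC(=O)[C:9]1=[CH:7][CH2:1][N:5](C)[N:2]1C(C)=O` holds a five-membered ring. In it, C7 and C9 are the two carbons of the ring double bond, C1 is the saturated ring carbon, and the ester group on C9 stands next to the acetyl group on N2. N5 keeps its methyl group and is a neutral ring nitrogen.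

As drawn, from left to right, this step is a 1,3-dipolar cycloaddition of an azomethine imine to an alkyne.

Energies and bond orders now enter. Unless something else is named, barriers are counted from the complex of the two partners and given in electronic energy, in the gas phase, at B3LYP-D3(BJ)/def2-SVP. Bond orders are Wiberg bond orders in the IAO basis and charges are IAO charges. The pairs to watch along the path are C1 with C7 and N2 with C9. 1% of the way along the stretch of the path in which the bonds change, the electronic energy at B3LYP-D3(BJ)/def2-SVP in the gas phase lies 5.4 kcal/mol above the complex of the two partners; C1-C7 measures 2.70 Å (bond order 0.07), N2-C9 measures 2.72 Å (0.05).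

Where does the transition state lie on this path? The transition state comes at 30% of the stretch of the path in which the bonds change. The same two pairs of atoms stand there as follows. 30% of the way along the stretch of the path in which the bonds change, the electronic energy at B3LYP-D3(BJ)/def2-SVP in the gas phase lies 9.4 kcal/mol above the complex of the two partners; C1-C7 measures 2.18 Å (bond order 0.32), N2-C9 measures 2.48 Å (0.17).

How high is that climb? The calculation finds a barrier that comes to 9.4 kcal/mol in electronic energy above the complex of the two partners at B3LYP-D3(BJ)/def2-SVP in the gas phase. Beside it stands a barrier that comes to 12.6 kcal/mol in electronic energy above the complex of the two partners at ωB97M-V/def2-TZVP//B3LYP-D3(BJ)/def2-SVP in the gas phase.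

How far have the two forming bonds come at that point? Early or late is judged here by the bond orders: on average the two forming bonds have come 24% of their way at the transition state (early under 40%, late over 60%), which makes it early; the place on the way, in per cent of the stretch, is a second measure.

Which of C1-C7 and N2-C9 has come further there? C1-C7 is further along than N2-C9 at the transition state.

And do C1-C7 and N2-C9 change together or one after the other across the whole stretch? Along the path N2-C9 lags behind C1-C7. C1-C7 is half changed at 39% of the stretch of the path in which the bonds change, and N2-C9 is half changed at 68% of that stretch. Along the path the bonds change in one stage.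

Once more the pairs C1 with C7 and N2 with C9 come into view. 97% of the way along the stretch of the path in which the bonds change, the electronic energy at B3LYP-D3(BJ)/def2-SVP in the gas phase lies 40.1 kcal/mol below the complex of the two partners; C1-C7 measures 1.53 Å (bond order 0.99), N2-C9 measures 1.56 Å (0.95). The path goes on beyond the point at 97% of that stretch: the energy there is still 16.9 kcal/mol above the minimum at the product end of the path. The calculation gives a -57.0 kcal/mol reaction energy in electronic energy between the minima at the two ends of the path at B3LYP-D3(BJ)/def2-SVP in the gas phase.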